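Which bonds change in the step `NC(=O)[c:2]1[cH:1]cc[c:10]([O:7][CH2:9][CH:4]=[CH2:5])[cH:8]1>>NC(=O)[C:2]1=[CH:1]C=C[C:10](=[O:7])[C@H:8]1[CH2:5][CH:4]=[CH2:9]`, and how high is its barrier?

The ether oxygen O7 is bonded to the ring carbon C10 and carries the allyl chain, with C9 as the methylene carbon on oxygen, C4 as the inner alkene carbon and C5 as the terminal one. The carboxamide group stands on C2. C8 bears a hydrogen and lies between C10 and C2, while C1 is the other ring neighbour of C2 and also bears a hydrogen. The other ring neighbour of C10, again bearing a hydrogen, carries no label and forms no bond here.

Read along C8, C10, O7, C9, C4 and C5, the structure is an open chain of six atoms with an unsaturated bond at each end and the single bond O7-C9 in the middle. C8-C5 forms between the two ends, and O7-C9 breaks in the same step: this is a Claisen rearrangement. C10-O7 rises to a double bond, so C10 becomes a ketone carbon. C9-C4 rises to a double bond and C4-C5 drops to a single bond, so the allyl chain is now attached through C5, and C9 is its alkene end. The hydrogen stays on C8, which is a stereocentre in the product as drawn, and the benzene ring of the reactant has become a cyclohexadienone with the carboxamide group still on C2.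

At the saddle point, six of the eight labelled atoms, O7, C9, C4, C5, C8 and C10, form a ring with a boat shape, and C1 and C2 lie outside it.

No structure was relaxed in a solvent: each number there rests on single points at the gas-phase geometries and is set against the gas phase; energies are electronic, at B3LYP-D3(BJ)/def2-SVP, the barrier counted from the minimum at the reactant end of the path; 0.5 kcal/mol or less counts as about the same.

The calculation assigns this step a barrier of 35.7 kcal/mol in the gas phase.

The conductor-like model lowers the barrier by 1.1 kcal/mol in acetonitrile and lowers it by 0.6 kcal/mol in toluene.

SMD lowers the barrier by 0.5 kcal/mol in acetonitrile and lowers it by 0.3 kcal/mol in toluene: both count as about the same as in the gas phase.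

The two continuum models part most for acetonitrile: SMD gives a barrier 0.6 kcal/mol higher than the conductor-like model.

By charge is meant the IAO charge.

As drawn, the labelled atoms are the ether oxygen O7, the allyl carbons C9, C4 and C5, and the ring carbons C10, C8, C2 and C1; at them C8-C5 forms, O7-C9 breaks, C10-O7 rises to a double bond, C9-C4 rises to a double bond, C1-C2 rises to a double bond, C8-C10 drops to a single bond, C4-C5 drops to a single bond and C2-C8 drops to a single bond.

At the transition state the labelled atoms bear 0.23 e more charge, signs aside, than at the reactant end of the path.

In every 100 steps computed alike whose labelled atoms bear over 0.10 e more charge, signs aside, at the transition state, acetonitrile in the conductor-like model lowers the barrier in 64, raises it in 16 and leaves it about the same in 20: this step belongs to the 64 with the lower barrier; in SMD acetonitrile leaves this step's barrier about the same.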